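Start with the bonds in the reaction as drawn, `CC[S@@:9](=O)[O:3][CH2:4][C:2]#[C:6]COC>>CC[S@@:9](=O)(=[O:3])[C:6](COC)=[C:2]=[CH2:4]`. C6-S9 forms. C4-O3 breaks. Look at what is attached where. On the left, S9 carries an ethyl group, a doubly bonded oxygen and O3, and O3 leads to the methylene carbon C4. C4 is bonded to C2, and C2 is triply bonded to C6, which carries the methoxymethyl group. On the right, S9 is bonded to C6 and holds both oxygens as double bonds, while C4 has become the methylene end of the allene C6, C2, C4. Sulfur has changed partners from O3's side of the chain to the other alkyne carbon. C2-C4, single on the left, rises to a double bond. O3-S9 rises to a double bond as well. C6-C2, drawn triple on the left, is drawn double on the right. The ethyl group and the methoxymethyl group are drawn alike on both sides.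

The step drawn here, read from left to right, is a [2,3] rearrangement of a propargyl sulfinate to an allenyl sulfone.

At the saddle point the reacting atoms form a ring of five atoms: S9, O3, C4, C2 and C6. That saddle point and the minima on both sides were optimised at B3LYP-D3(BJ)/def2-SVP. Every other level used for this step is a single point on those same structures. Anyone planning this reaction has two questions. How high is the barrier at each level? And how far does the number differ from level to level, for the barrier and for the reaction energy?

What follows is electronic energy at B3LYP-D3(BJ)/def2-SVP in the gas phase wherever nothing else is named, with each barrier counted from the reactant at its lowest located minimum. Starting from the sulfinate, the calculation gives a barrier of 29.4 kcal/mol in electronic energy above the reactant at its lowest located minimum at B3LYP-D3(BJ)/def2-SVP in the gas phase. Across the whole step from sulfinate to sulfone, it finds a -3.1 kcal/mol reaction energy in electronic energy between the reactant and the product, each at its lowest located minimum at B3LYP-D3(BJ)/def2-SVP in the gas phase.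

The next single point on the same structures shows a barrier of 27.8 kcal/mol in electronic energy above the reactant at its lowest located minimum at M06-2X/def2-TZVP//B3LYP-D3(BJ)/def2-SVP in the gas phase. Set against B3LYP-D3(BJ)/def2-SVP, M06-2X/def2-TZVP//B3LYP-D3(BJ)/def2-SVP lowers the barrier, counted from the reactant at its lowest located minimum, by 1.6 kcal/mol, both in electronic energy in the gas phase. The two ends of the step come out with a -11.3 kcal/mol reaction energy in electronic energy between the reactant and the product, each at its lowest located minimum at M06-2X/def2-TZVP//B3LYP-D3(BJ)/def2-SVP in the gas phase.

For the two ends of the step, the last single points have a -14.7 kcal/mol reaction energy in electronic energy between the reactant and the product, each at its lowest located minimum at ωB97M-V/def2-TZVP//B3LYP-D3(BJ)/def2-SVP in the gas phase. The saddle point on this route stands at a barrier of 23.4 kcal/mol in electronic energy above the reactant at its lowest located minimum at ωB97M-V/def2-TZVP//B3LYP-D3(BJ)/def2-SVP in the gas phase. Set against B3LYP-D3(BJ)/def2-SVP, ωB97M-V/def2-TZVP//B3LYP-D3(BJ)/def2-SVP lowers the barrier, counted from the reactant at its lowest located minimum, by 6.0 kcal/mol, both in electronic energy in the gas phase.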